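`O=[C:2]([N:6]=[N+:5]=[N-:3])[c:7]1cccc(Oc2ccccc2)c1`

Start with what the drawing gives. C2 is a carbonyl carbon with three neighbours: its oxygen, N6 of the azide chain, and C7 of a benzene ring. That ring carries a phenoxy group meta to C7. The reaction as drawn: `O=[C:2]([N:6]=[N+:5]=[N-:3])[c:7]1cccc(Oc2ccccc2)c1>>[N:3]#[N:5].O=[C:2]=[N:6][c:7]1cccc(Oc2ccccc2)c1`. The step drawn here, read from left to right, is a Curtius rearrangement. Reading the two sides, C7-C2 breaks, N6-N5 breaks, C7-N6 forms and C2-N6 rises to a double bond. N3 and N5 leave as dinitrogen.

From the structures alone, what height would one guess? The forecaster pictured C7 bridging C2 and N6 at the saddle point. It reasoned that dinitrogen should be a very good leaving group. It expected the cost to lie in a strong carbon-carbon bond to the ring being partly broken with the new carbon-nitrogen bond only partly made. The forecaster argued that a phenoxy group meta to C7 would not directly stabilize the migrating carbon. The forecaster concluded that the barrier should be close to that of the same azide with no phenoxy group. For the overall energy it expected a clearly exothermic step. It reasoned that the triple bond of dinitrogen and the new carbon-nitrogen bond would outweigh the lost aryl-carbonyl bond.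

Now the height itself, and what the energies in these notes mean. Unless something else is named, an energy here is an electronic energy at ωB97M-V/def2-TZVP on geometries from B3LYP-D3(BJ)/def2-SVP in the gas phase, and a barrier is counted from the reactant at its lowest located minimum. For this step the calculation finds a barrier of 31.7 kcal/mol in electronic energy above the reactant at its lowest located minimum at ωB97M-V/def2-TZVP//B3LYP-D3(BJ)/def2-SVP in the gas phase. On the height of the climb, the blind forecast of 28.0 kcal/mol for the barrier in electronic energy above the reactant at its lowest located minimum at ωB97M-V/def2-TZVP//B3LYP-D3(BJ)/def2-SVP in the gas phase lies 3.7 kcal/mol under the calculated value.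

Where does the count start? The step has one reactant, so there is one molecule to count from. The minimum at the reactant end of the path is a starting point of its own. The path itself gives a barrier of 31.7 kcal/mol in electronic energy above the minimum at the reactant end of the path at ωB97M-V/def2-TZVP//B3LYP-D3(BJ)/def2-SVP in the gas phase.

Next, the same geometries at other levels. Side by side, the barrier in electronic energy above the reactant at its lowest located minimum in the gas phase, always with the saddle point and the minima on both sides as optimised at B3LYP-D3(BJ)/def2-SVP, comes to 40.8 kcal/mol at B3LYP-D3(BJ)/def2-SVP, 34.5 kcal/mol at M06-2X/6-311+G(d,p), 35.5 kcal/mol at ωB97X-D/6-311+G(d,p) and 31.7 kcal/mol at ωB97M-V/def2-TZVP. Two of these gaps go down here as shifts. In electronic energy in the gas phase, the change from B3LYP-D3(BJ)/def2-SVP to M06-2X/6-311+G(d,p)//B3LYP-D3(BJ)/def2-SVP lowers the barrier, counted from the reactant at its lowest located minimum, by 6.4 kcal/mol. In electronic energy in the gas phase, the change from B3LYP-D3(BJ)/def2-SVP to ωB97X-D/6-311+G(d,p)//B3LYP-D3(BJ)/def2-SVP lowers the barrier, counted from the reactant at its lowest located minimum, by 5.3 kcal/mol.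

Solvent shifts come last, two models for each of two solvents. Going from the gas phase to a conductor-like polarizable continuum model of acetonitrile at B3LYP-D3(BJ)/def2-SVP, in electronic energy, lowers the barrier, counted from the reactant at its lowest located minimum, by 2.1 kcal/mol, and going from the gas phase to the SMD (solvation model based on density) continuum model of acetonitrile at B3LYP-D3(BJ)/def2-SVP, in electronic energy, lowers the barrier, counted from the reactant at its lowest located minimum, by 1.6 kcal/mol. Going from the gas phase to a conductor-like polarizable continuum model of toluene at B3LYP-D3(BJ)/def2-SVP, in electronic energy, lowers the barrier, counted from the reactant at its lowest located minimum, by 1.2 kcal/mol, while going from the gas phase to the SMD (solvation model based on density) continuum model of toluene at B3LYP-D3(BJ)/def2-SVP, in electronic energy, moves the barrier, counted from the reactant at its lowest located minimum, by 0.6 kcal/mol, which counts as about the same.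

The step leads to `N#N` and `O=C=Nc1cccc(Oc2ccccc2)c1`. For the whole step the calculation has a reaction energy in electronic energy between the minima at the two ends of the path at ωB97M-V/def2-TZVP//B3LYP-D3(BJ)/def2-SVP in the gas phase that comes to -55.7 kcal/mol. Alongside it stands a reaction energy in electronic energy between the minima at the two ends of the path at B3LYP-D3(BJ)/def2-SVP in the gas phase that comes to -47.9 kcal/mol. The last figure to note is a reaction energy in electronic energy between the separate, relaxed molecules of the two sides at ωB97M-V/def2-TZVP//B3LYP-D3(BJ)/def2-SVP in the gas phase that comes to -53.1 kcal/mol. The blind forecast of -20.0 kcal/mol for the reaction energy in electronic energy between the separate, relaxed molecules of the two sides at ωB97M-V/def2-TZVP//B3LYP-D3(BJ)/def2-SVP in the gas phase lies 33.1 kcal/mol over the calculated value.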